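What bonds change in `CO[C:2]1=[C:4](C)[CH2:6][CH:9]=[CH:8][CH2:11]1>>CO[c:2]1[c:4](C)[cH:6][cH:9][cH:8][cH:11]1.[H][H]`, and how does this step stand in its class?

The reactant has a six-membered ring with a methoxy group on C2 and a methyl group on C4, and these two carbons are joined by the ring double bond C4-C2. The reacting carbons C6 and C11 stand next to them: C6 is bonded to C4, and C11 to C2. As drawn, from left to right, this step is a loss of dihydrogen from a cyclohexa-1,4-diene to an arene. C6 and C11 are the two methylene carbons of the ring, and they are linked on the other side through C9 and C8, which carry one hydrogen each and share the other double bond, C8-C9. The right side holds two molecules: the arene `CO[c:2]1[cH:11][cH:8][cH:9][cH:6][c:4]1C`, with its methoxy and methyl groups on neighbouring ring carbons, and dihydrogen `[H][H]`. The new bond is H6-H11, and the bonds that are gone are H6-C6 and C11-H11. C6-C4, C6-C9, C2-C11 and C11-C8 are single in the reactant and gain double-bond character in the arene ring. C4-C2 and C8-C9 are double in the reactant and ring bonds of the arene in the product.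

The geometries come from B3LYP-D3(BJ)/def2-SVP and stay the same at both levels; electronic energies in the gas phase are used throughout; each reaction energy is taken between the separate, relaxed molecules of the two sides. From B3LYP-D3(BJ)/def2-SVP to ωB97M-V/def2-TZVP this step's reaction energy goes from -3.7 kcal/mol to -0.7 kcal/mol, a shift of +3.0 kcal/mol. In this class, with 117 steps counted, the median shift is +2.7 kcal/mol and eight of ten fall between +2.3 kcal/mol and +3.5 kcal/mol; this step is among those counted and lies inside that span. For a further step of this class, the estimate of the reaction energy at ωB97M-V/def2-TZVP is the value at B3LYP-D3(BJ)/def2-SVP plus 2.7 kcal/mol; 0.8 kcal/mol is the margin (how far that span reaches from its median); that margin is on the change of level alone. For this step the rule yields -3.7 kcal/mol plus 2.7 kcal/mol, that is -1.0 kcal/mol, against -0.7 kcal/mol at ωB97M-V/def2-TZVP; the difference, 0.3 kcal/mol, is inside the margin.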